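A: Take the drawn step: `CC[C:3]#[N+:4][CH-:6]/[C:7](C)=[N:9]/c1ccc(Cl)cc1>>CC[c:3]1[n:4][cH:6][c:7](C)[n:9]1-c1ccc(Cl)cc1`. An ethyl group sits on C3 and a methyl group on C7. N9 carries a chlorophenyl ring, and C6 carries a single hydrogen. The formal charges are plus on N4 and minus on C6.

B: What do you call this step?

A: The step drawn here, read from left to right, is a ring closure of a C-imidoyl nitrile ylide to an imidazole.

B: Which bonds have to change on the drawing?

A: C3-N9 forms, and that new bond closes a five-membered ring of C3, N4, C6, C7 and N9. No bond breaks outright. In the alternating bonds of the ring, C6-C7 rises to a double bond and C7-N9 drops to a single bond. C3-N4 goes from a triple bond to a double bond.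

B: So there are two open questions. How far apart are C3 and N9 at the saddle point, and how far have these bonds changed there?

A: Bond orders are Wiberg bond orders in the IAO basis and charges are IAO charges, at B3LYP-D3(BJ)/def2-SVP. The calculation locates a saddle point with a single imaginary frequency of 93i cm-1. Its geometry has a C3-N9 distance of 2.66 Å at the transition state, with a bond order of 0.15 for C3-N9. The closed ring has a C3-N9 distance of 1.39 Å at the product end of the path. C3-N9 has made 7% of its change in bond order at the transition state.

B: And the bonds of the chain?

A: The saddle point has a bond order of 2.13 for C3-N4, a bond order of 1.63 for C7-N9 and a bond order of 1.19 for C6-C7.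

B: Where does that place it on the path?

A: This is an early transition state.

B: Has N9 passed charge to C3 by then?

A: Look at each atom in turn. The nitrogen shows a charge of -0.33 e on N9 at the reactant end of the path and a charge of -0.33 e on N9 at the transition state. The carbon shows a charge of 0.05 e on C3 at the reactant end of the path and a charge of 0.10 e on C3 at the transition state.

B: How high is the climb?

A: Energies are given in electronic energy at ωB97M-V/def2-TZVP//B3LYP-D3(BJ)/def2-SVP in the gas phase and a barrier is counted from the reactant at its lowest located minimum, unless something else is named. The calculation gives a 0.7 kcal/mol barrier above the reactant at its lowest located minimum, in electronic energy at ωB97M-V/def2-TZVP//B3LYP-D3(BJ)/def2-SVP in the gas phase.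

B: What happens to it in a polar continuum?

A: At B3LYP-D3(BJ)/def2-SVP, in electronic energy, the SMD (solvation model based on density) continuum model of acetonitrile in place of the gas phase raises the barrier, counted from the reactant at its lowest located minimum, by 1.1 kcal/mol.

B: And where does the step end?

A: The imidazole lies at a -62.8 kcal/mol reaction energy between the reactant and the product, each at its lowest located minimum, in electronic energy at ωB97M-V/def2-TZVP//B3LYP-D3(BJ)/def2-SVP in the gas phase.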